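The 4-(trifluoromethyl)phenyl member: `FC(F)(F)c1ccc([C:3]#[CH:6])cc1.Cl[B:7](Cl)[Cl:2]>>FC(F)(F)c1ccc(/[C:3](=[CH:6]/[B:7](Cl)Cl)[Cl:2])cc1`

The isopropyl member: `CC(C)[C:3]#[CH:6].Cl[B:7](Cl)[Cl:2]>>CC(C)/[C:3](=[CH:6]/[B:7](Cl)Cl)[Cl:2]`

Taken from left to right as drawn, each of the two reactions is a haloboration of an alkyne, boron and the halogen adding to one side over four centres.

One group separates the two reactions: the 4-(trifluoromethyl)phenyl member has a 4-(trifluoromethyl)phenyl ring on C3, and the isopropyl member has an isopropyl group there. The left-hand side of each reaction holds two separate molecules. One is a terminal alkyne, `[CH:6]#[C:3]c1ccc(C(F)(F)F)cc1` in the 4-(trifluoromethyl)phenyl member and `[CH:6]#[C:3]C(C)C` in the isopropyl member, with the triple bond between C3 and C6. The other, in both members, is boron trichloride, `Cl[B:7](Cl)[Cl:2]`, with three chlorine atoms on B7, one of them labelled Cl2. The right-hand side of each reaction holds one molecule, an alkene. In both members, two bonds stand on the right-hand side that the left-hand side lacks: C6-B7 and C3-Cl2. One bond of the left-hand side is gone: B7-Cl2. C6-C3 is drawn as a double bond on the right-hand side. The changed group stands directly on C3 on both sides of each reaction, on an atom whose bonds change and next to C6. In the 4-(trifluoromethyl)phenyl member, a ring carbon is bonded to C3, and the trifluoromethyl group stands on the ring carbon opposite it. In the isopropyl member, the central carbon of the isopropyl group is bonded to C3 and carries two methyl groups.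

The same structures, optimised at B3LYP-D3(BJ)/def2-SVP, are used for both kinds of energy, and the harmonic frequencies come from that level; both reaction energies are defined alike: the difference between the separate, relaxed molecules of the two sides, with the left-hand side subtracted; only the kind of energy changes; level and medium stay B3LYP-D3(BJ)/def2-SVP and the gas phase; two reaction energies within 1.0 kcal/mol of each other are too close to call; otherwise the more negative one is named as the lower; the conditions behind a free energy are an ideal gas at 1 atm for each molecule, and 298.15 K; where two molecules become one, the free motion of two is traded for vibration in one, and the entropy so lost puts the reaction energy in free energy above the electronic one.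

The 4-(trifluoromethyl)phenyl member's reaction energy in electronic energy amounts to -21.4 kcal/mol, the isopropyl member's to -24.3 kcal/mol: a difference of 2.9 kcal/mol, and the isopropyl member lies lower.

Taken in free energy, the reaction energy is -7.7 kcal/mol in the 4-(trifluoromethyl)phenyl member's case and -10.6 kcal/mol in the isopropyl member's; the two differ by 2.9 kcal/mol, with the isopropyl member the lower.

The difference, the isopropyl member's reaction energy less the 4-(trifluoromethyl)phenyl member's, is what a formal exchange would cost or give: the isopropyl member's reaction forwards together with the 4-(trifluoromethyl)phenyl member's backwards.

From electronic energy to free energy, +13.7 kcal/mol is the shift of the 4-(trifluoromethyl)phenyl member's reaction energy and +13.7 kcal/mol that of the isopropyl member's; the difference is -2.9 kcal/mol both times: unchanged to the tenth.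

In this class, where 52 pairs of 61 reactions are counted, 0.4 kcal/mol is the median size of a difference's change, 14.0 kcal/mol that of a reaction energy's shift; in eight pairs out of ten the change is 0.8 kcal/mol or less; for the 28 pairs that can be ranked in electronic energy, the ranking in free energy is the same in 25, reversed in none and too close to call in 3; this pair is one of the pairs counted for the class.

For a pair of the class that was not counted, take the difference as it stands in electronic energy and use that value in free energy: eight pairs out of ten stay within 0.8 kcal/mol; the ranking is kept in 25 of 28 ranked pairs; one reaction energy alone shifts by 14.0 kcal/mol in the median, at least double the 0.4 kcal/mol of a difference; the counts compare one setting with the other and give no verdict on the harmonic treatment.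

The rule holds exactly here: the difference is the same to the tenth at both settings; and the isopropyl member keeps the lower reaction energy from electronic energy to free energy.

How often such an estimate holds was counted on some computed cases of the class; for further cases it may hold less often.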